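Groups first, in `CC[C:1]#[N+:6][N-:5]C.CN(C)[C:4]#[N:3]>>CC[c:1]1[n:6][n:5](C)[c:4](N(C)C)[n:3]1`: an ethyl group sits on C1 of the nitrile imine, a methyl group sits on N5, and a dimethylamino group sits on C4 of the cyano partner. The step drawn here, read from left to right, is a 1,3-dipolar cycloaddition of a nitrile imine to a cyano group. The nitrile imine is a chain of three reacting atoms: C1 is triple-bonded to N6, N6 carries the formal plus charge, and N5, at the other end, carries the formal minus charge. The cyano partner brings C4 triple-bonded to N3, with no formal charge on either atom and no further group on N3. Two bonds form: C1-N3 joins the carbon end of the chain to the nitrogen of the cyano group, and N5-C4 joins the nitrogen end to its carbon. The product is one neutral molecule with a five-membered ring of three nitrogens and two carbons, in the sequence C1, N6, N5, C4, N3. C1-N6 and N3-C4, each drawn triple on the left, are ring bonds on the right. The methyl-bearing N5 and the amino-bearing C4 are neighbours in that ring. A solvent model enters by single points alone, on the geometries optimised in the gas phase; the level is B3LYP-D3(BJ)/def2-SVP throughout, and the kind of energy is electronic; every barrier is taken from the separated molecules. This step's barrier stands at 2.2 kcal/mol in the gas phase and at 8.3 kcal/mol in a conductor-like polarizable continuum model of acetonitrile; the shift with the change of medium is +6.1 kcal/mol. In the class as counted, 48 steps, a median shift of +3.7 kcal/mol is found, and a span of +2.2 kcal/mol to +4.7 kcal/mol for eight of ten; this step, itself counted, lies above that span. As for a further step of this class, the estimate of the barrier in the conductor-like model of acetonitrile is the value in the gas phase plus 3.7 kcal/mol, the margin being 1.5 kcal/mol, the farthest that the span runs from its median; the margin takes up the spread of the shift: how near a continuum model comes to a real solvent is another matter. On the present step 2.2 kcal/mol plus 3.7 kcal/mol comes out at 5.9 kcal/mol, while the conductor-like model of acetonitrile gives 8.3 kcal/mol, so that 2.4 kcal/mol lies between the two, outside the margin; the barrier in the gas phase, left as it is, lies 6.1 kcal/mol from the value computed in the conductor-like model of acetonitrile.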